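`F[C:5]([CH:8]=[CH2:4])=[CH2:3].CO/[CH:7]=[CH:1]/C=O`

Six carbon atoms, C1, C7, C3, C5, C8 and C4, form the ring of reacting atoms at the saddle point of this step, in which `F[C:5]([CH:8]=[CH2:4])=[CH2:3]` meets `CO/[CH:7]=[CH:1]/C=O` and gives `CO[C@@H:7]1[CH2:3][C:5](F)=[CH:8][CH2:4][C@H:1]1C=O`. The labelled structures tell what has to happen. The methylene end C4 is joined to C1, the carbon that bears the aldehyde group, and C4-C1 forms. The other methylene end, C3, is joined to C7, the carbon that bears the methoxy group, and C3-C7 forms. Inside the four-carbon chain, C4-C8 drops to a single bond and C5-C3 drops to a single bond, while C8-C5 rises to a double bond. In the other molecule C1-C7 drops to a single bond. The fluorine atom stays on C5 and so ends on the double bond of the product, whose carbon ring counts six members. The transition state is exo, with the fluorinated partner s-cis.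

The saddle point and the minima on both sides were optimised at B3LYP-D3(BJ)/def2-SVP in the gas phase; every other level enters as a single point on those structures. Two questions remain open. What does each change of level do to the barrier of this step? And how high does the barrier stand at each level? As a convention for the energies, what follows is electronic energy at B3LYP-D3(BJ)/def2-SVP in the gas phase wherever nothing else is named, with each barrier counted from the separated molecules.

The shifts come before the barriers. With the basis set kept, in electronic energy in the gas phase, the change from B3LYP-D3(BJ)/def2-SVP to PBE0-D3(BJ)/def2-SVP//B3LYP-D3(BJ)/def2-SVP lowers the barrier, counted from the separated molecules, by 2.4 kcal/mol. For the next level, in electronic energy in the gas phase, the change from B3LYP-D3(BJ)/def2-SVP to ωB97M-V/def2-TZVP//B3LYP-D3(BJ)/def2-SVP raises the barrier, counted from the separated molecules, by 6.7 kcal/mol. For the remaining level, in electronic energy in the gas phase, the change from B3LYP-D3(BJ)/def2-SVP to ωB97X-D/6-311+G(d,p)//B3LYP-D3(BJ)/def2-SVP raises the barrier, counted from the separated molecules, by 5.5 kcal/mol.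

Now the barriers themselves, in the same order. At the geometry's own level the step has a barrier in electronic energy above the separated molecules at B3LYP-D3(BJ)/def2-SVP in the gas phase that comes to 18.3 kcal/mol. The single points on the same structures yield a barrier in electronic energy above the separated molecules at PBE0-D3(BJ)/def2-SVP//B3LYP-D3(BJ)/def2-SVP in the gas phase that comes to 15.9 kcal/mol. Next comes a barrier in electronic energy above the separated molecules at ωB97M-V/def2-TZVP//B3LYP-D3(BJ)/def2-SVP in the gas phase that comes to 25.0 kcal/mol. The series closes with a barrier in electronic energy above the separated molecules at ωB97X-D/6-311+G(d,p)//B3LYP-D3(BJ)/def2-SVP in the gas phase that comes to 23.7 kcal/mol.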